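How high is the barrier between these two molecules and the ring that they can close? The step as drawn is `C1COC([C:6]#[N+:1][S-:8])O1.C[C:9](C)=[N:2]CC#N>>C[C:9]1(C)[C:6](C2OCCO2)=[N:1][S:8][N:2]1CC#N`. The step drawn here, read from left to right, is a 1,3-dipolar cycloaddition of a nitrile sulfide to an imine. This way round is one of two ways in which these two partners could add; calculation alone does not settle which way such partners take in an experiment. Partner A is `[S-:8][N+:1]#[C:6]C1OCCO1`, which bears N1, C6 and S8, and partner B is `C[C:9](C)=[N:2]CC#N`, which bears N2 and C9.

Partner A carries a five-membered ring with two oxygen atoms. The carbon between those oxygens is bonded to C6, and C6 is joined to N1 by a triple bond, with S8 at the other side of N1. In partner B, C9 bears two methyl groups and is doubly bonded to N2, and N2 bears a methylene group that holds a cyano group. The drawing fixes which ends meet: C6-C9 forms and S8-N2 forms, and a ring closes through C9, C6, N1, S8 and N2. C9-N2 drops to a single bond, and C6-N1 ends as a double bond. What remains open is the geometry of the transition state, the flow of charge and the height of the barrier.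

How long are the two forming bonds at that point? The optimised structure has 2.10 Å for C6-C9 and 2.53 Å for S8-N2 at the transition state, and it has a single imaginary frequency of 388i cm-1. In the product the same pairs stand at a C6-C9 distance of 1.55 Å at the product end of the path and an S8-N2 distance of 1.76 Å.

Distances are one measure, and bond orders are another. Bond orders are Wiberg bond orders in the IAO basis and charges are IAO charges, at B3LYP-D3(BJ)/def2-SVP. How far has each bond come on that measure? The bond order of C6-C9 at the transition state, 0.38, is larger than that of S8-N2, 0.30. In terms of progress, C6-C9 stands at 41% of its change in bond order at the transition state, and S8-N2 stands at 32% of its change in bond order. This is an early transition state, and the path has a single stage.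

Which partner gives up charge on the way there? Partner A has given up 0.10 e of charge at the transition state, and partner B has taken up 0.10 e of charge at the transition state. At the sulfur end of partner A, the calculation has -0.11 e on S8 at the reactant end of the path and 0.16 e on S8 at the transition state.

What does it cost to bend each partner into shape, and how high is the step as a whole? For the energies, unless something else is named, an energy here is an electronic energy at ωB97M-V/def2-TZVP on geometries from B3LYP-D3(BJ)/def2-SVP in the gas phase and a barrier is counted from the complex of the two partners. The electronic distortion energy of partner B at B3LYP-D3(BJ)/def2-SVP in the gas phase, 12.1 kcal/mol, is smaller than that of partner A, 21.0 kcal/mol. Opposite these distortion costs stands an electronic interaction energy of -26.3 kcal/mol between the two distorted partners at the transition state at B3LYP-D3(BJ)/def2-SVP in the gas phase. For the step itself, the calculation gives a 24.4 kcal/mol barrier in electronic energy above the complex of the two partners at ωB97M-V/def2-TZVP//B3LYP-D3(BJ)/def2-SVP in the gas phase. The path ends with a reaction energy that comes to -29.2 kcal/mol in electronic energy between the minima at the two ends of the path at ωB97M-V/def2-TZVP//B3LYP-D3(BJ)/def2-SVP in the gas phase.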